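In `Cc1ccc([C:6]2=[C:2](C(F)(F)F)[CH2:1][C:3](=[O:7])[CH2:5]2)cc1>>Cc1ccc([C:6]([C:2](C(F)(F)F)=[CH2:1])=[CH2:5])cc1.[C-:3]#[O+:7]` two bonds have to break, C1-C3 and C5-C3, and no new bond forms between atoms that were apart. The remaining changes are changes of order: C1-C2 and C6-C5 rise to double bonds, C2-C6 drops to a single bond, and C3-O7 rises to a triple bond.

The reactant `Cc1ccc([C:6]2=[C:2](C(F)(F)F)[CH2:1][C:3](=[O:7])[CH2:5]2)cc1` is a ketone with a five-membered ring. Going round that ring, the carbonyl carbon C3 is bonded to the methylene carbons C1 and C5. C1 is bonded to C2, which bears the trifluoromethyl group, and C5 is bonded to C6, which bears the para-tolyl group. C2 and C6 share the double bond of the ring. Each bond that breaks therefore joins C3 to a methylene carbon, and each of these methylene carbons stands next to one end of the double bond. The two sides of the ring differ only in what C2 and C6 carry.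

Take C3 out and the ring opens into a chain of four carbons, running C1, C2, C6, C5. Each methylene carbon keeps its two hydrogens, and no hydrogen moves from one atom to another. The chain is the diene `[CH2:5]=[C:6]([C:2](=[CH2:1])C(F)(F)F)c1ccc(C)cc1`, with a double bond at each end and the single bond C2-C6 in the middle. C3 and O7 leave as `[C-]#[O+]`, carbon monoxide, drawn with a negative formal charge on carbon and a positive one on oxygen. The drawn structures alone leave open how the two breakings are timed.

What does it cost to take C3 and O7 out of the ring?

No structure was relaxed in a solvent: each number there rests on single points at the gas-phase geometries and is set against the gas phase; energies are electronic, at B3LYP-D3(BJ)/def2-SVP, the barrier counted from the minimum at the reactant end of the path; 0.5 kcal/mol or less counts as about the same. The calculation finds a barrier of 55.8 kcal/mol in the gas phase for the loss of C3 and O7. The trifluoromethyl group on C2 and the para-tolyl group on C6 stay attached through the step. With the conductor-like model, acetonitrile raises the barrier by 2.1 kcal/mol; toluene raises it by 1.2 kcal/mol. The methylene carbons C1 and C5 remain bonded to C2 and C6 in the diene. With SMD, acetonitrile raises the barrier by 4.2 kcal/mol; toluene raises it by 3.5 kcal/mol. The two continuum models part most for toluene: SMD gives a barrier 2.3 kcal/mol higher than the conductor-like model. The charges are IAO charges. The labelled atoms are the ring carbons C1, C2, C3, C5 and C6 and the carbonyl oxygen O7: C1-C3 and C5-C3 break, C3-O7 rises to a triple bond, C1-C2 and C6-C5 rise to double bonds, and C2-C6 drops to a single bond. At the transition state the labelled atoms bear 0.42 e less charge, signs aside, than at the reactant end of the path. Of every 100 steps computed alike whose labelled atoms bear over 0.10 e less charge, signs aside, at the transition state, acetonitrile in the conductor-like model lowers the barrier in 31, leaves it about the same in 35 and raises it in 34: this step is one of the 34 with the higher barrier; in SMD acetonitrile raises this step's barrier.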